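The first thing the forecaster thought about was the azo bridge. Look at `C[C@]1(S(C)(=O)=O)C[C@H:1]2[CH:3]=[N:9][C@@H:4]1[N:8]=[N:6]2` and you can see why your eye goes there: N6 and N8 span the two bridgehead carbons, with C1 bonded to N6 and C4 bonded to N8. On one side of the cage, C3 is joined to C1 and carries a double bond to N9, and N9 joins C4. On the other side, a methylene group on C1 leads to the quaternary carbon with the methyl and methylsulfonyl groups, and that carbon joins C4.

The step drawn here, read from left to right, is a retro-Diels-Alder loss of dinitrogen from the bicyclic adduct of an azine and an alkene.

What barrier would you write down from the drawing alone? The forecaster reasoned that the two bonds would have to stretch a long way before the new ring developed. It argued that the departing azo group would gain little stabilisation until very late. It also judged that the new ring would give the saddle point no great help. The forecaster thought the quaternary carbon would do little electronically, mistakenly taking it to lie remote from the breaking bonds, though it is bonded directly to C4. From these thoughts the forecaster concluded with one figure for the barrier.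

And how long should the breaking bonds be at the saddle point? The forecaster expected both to be strongly stretched. It reasoned that the lone pair of N9 should stabilise developing electron deficiency at C4, which is probably mistaken, since that lone pair lies in the imine plane, poorly aligned with the breaking bond. C1 would have no such help from its neighbours, the forecaster thought. The forecaster therefore expected N8-C4 to be the longer of the two.

One more question remains: where on the path should the saddle point lie? The forecaster reasoned that a strongly exothermic step should reach it soon. It expected an early transition state, with the product double bonds barely formed.

Now you can leave the drawing and turn to the calculation, beginning with the height of the climb. Here energies are given in enthalpy at ωB97M-V/def2-TZVP//B3LYP-D3(BJ)/def2-SVP in the gas phase, unless something else is named, and a barrier is counted from the minimum at the reactant end of the path. The calculation returns a barrier in enthalpy above the minimum at the reactant end of the path at ωB97M-V/def2-TZVP//B3LYP-D3(BJ)/def2-SVP in the gas phase that comes to 7.7 kcal/mol. The blind forecast of 30.0 kcal/mol for the barrier in enthalpy above the minimum at the reactant end of the path at ωB97M-V/def2-TZVP//B3LYP-D3(BJ)/def2-SVP in the gas phase was 22.3 kcal/mol too high. For the step as a whole, you then have a reaction energy in enthalpy between the minima at the two ends of the path at ωB97M-V/def2-TZVP//B3LYP-D3(BJ)/def2-SVP in the gas phase that comes to -39.3 kcal/mol.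

What about the geometry? Take one breaking bond at a time. The optimised cage has C1-N6 measuring 1.52 Å at the reactant end of the path. The saddle point brings C1-N6 measuring 1.83 Å at the transition state. The forecast of 2.05 Å for C1-N6 was 0.22 Å too long.

Now go to the other side of the bridge. There the optimised cage has N8-C4 measuring 1.52 Å at the reactant end of the path. The saddle point brings N8-C4 measuring 1.79 Å at the transition state. The forecast of 2.15 Å for N8-C4 was 0.36 Å too long. Set side by side, N8-C4 at the transition state, 1.79 Å, is shorter than C1-N6, 1.83 Å.

Turn next to the bonding, where bond orders are Wiberg bond orders in the IAO basis and charges are IAO charges, at B3LYP-D3(BJ)/def2-SVP. At the saddle point you read C1-N6 with a bond order of 0.58 at the transition state and N8-C4 with a bond order of 0.60. The bridge itself has N6-N8 with a bond order of 2.32. Around the ring you find C1-C3 with a bond order of 1.24, C4-N9 with a bond order of 1.26 and N9-C3 with a bond order of 1.58.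

How does the path run? Along the path the bonds change in one stage, and along the path C1-N6 and N8-C4 change together. How far have the breaking bonds come? C1-N6 has made 38% of its change in bond order at the transition state, and N8-C4 has made 35% of its change in bond order. On average the two breaking bonds stand at 36% of their change in bond order. The blind forecast that the transition state would be early holds: the saddle point is early.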